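Student: What is "the barrier" of this hydrogen loss, when one saddle point can be quoted as several different numbers?

Tutor: Let us start with the drawing. The reactant `COC(=O)c1ccc([C:7]2=[CH:9][CH2:6]O[CH2:8]2)cc1` holds a five-membered ring with one oxygen and one double bond. C7 carries a benzene ring that also bears the ester group, and C7 is double-bonded to C9. C6 and C8 flank the ring oxygen, with H6 on C6 and H8 on C8. The bonds C6-H6 and C8-H8 break, and a new H6-H8 bond forms. In the same step C6-C9 and C7-C8 gain double-bond character, and C9-C7 drops to a single bond. As drawn, from left to right, this step is a loss of dihydrogen from a five-membered ring (a 1,4-elimination across the ring).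

The forecaster pictured both bonds to hydrogen stretching in a cyclic transition state before H6-H8 is well formed. It expected the barrier to come from that partial breaking and from bringing H6 and H8 to bonding distance across the ring. It reasoned that the ring oxygen would weaken those two bonds somewhat. For the energy of the whole step, the forecaster reasoned that breaking two bonds to hydrogen would cost energy. It expected one new bond between the hydrogens and one new pi bond to repay that cost only in part, and the products should lie above the reactant.

Now we need a convention. Barriers are counted from the reactant at its lowest located minimum; unless something else is named they are given in electronic energy, in the gas phase, at ωB97M-V/def2-TZVP//B3LYP-D3(BJ)/def2-SVP. The saddle point then stands at a barrier of 54.0 kcal/mol in electronic energy above the reactant at its lowest located minimum at ωB97M-V/def2-TZVP//B3LYP-D3(BJ)/def2-SVP in the gas phase. Concerning this climb, the blind forecast of 56.0 kcal/mol for the barrier in electronic energy above the reactant at its lowest located minimum at ωB97M-V/def2-TZVP//B3LYP-D3(BJ)/def2-SVP in the gas phase was 2.0 kcal/mol too high, which counts as a hit.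

Next we bring in the vibrations. Counting zero-point energy gives a barrier of 49.4 kcal/mol in electronic energy with zero-point energy above the reactant at its lowest located minimum at ωB97M-V/def2-TZVP//B3LYP-D3(BJ)/def2-SVP in the gas phase. The next kind of energy is enthalpy, with a barrier of 48.9 kcal/mol in enthalpy above the reactant at its lowest located minimum at ωB97M-V/def2-TZVP//B3LYP-D3(BJ)/def2-SVP in the gas phase. Free energy comes out as a barrier of 50.2 kcal/mol in free energy (harmonic, 1 atm) above the reactant at its lowest located minimum at ωB97M-V/def2-TZVP//B3LYP-D3(BJ)/def2-SVP in the gas phase.

The treatment of low modes after Grimme gives each vibration an entropy between that of a harmonic oscillator and that of a free rotor, closer to the rotor the softer the vibration, and it keeps zero-point energy and enthalpy harmonic. That treatment yields a barrier of 50.0 kcal/mol in free energy (low modes after Grimme, 1 atm) above the reactant at its lowest located minimum at ωB97M-V/def2-TZVP//B3LYP-D3(BJ)/def2-SVP in the gas phase. Put as a shift, going from electronic energy to free energy (low modes after Grimme, 1 atm) at B3LYP-D3(BJ)/def2-SVP in the gas phase lowers the barrier, counted from the reactant at its lowest located minimum, by 4.0 kcal/mol.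

The standard state is the last choice among the kinds of energy. The harmonic treatment then stands at a barrier of 50.2 kcal/mol in free energy (harmonic, 1 M) above the reactant at its lowest located minimum at ωB97M-V/def2-TZVP//B3LYP-D3(BJ)/def2-SVP in the gas phase. The Grimme treatment stands at a barrier of 50.0 kcal/mol in free energy (low modes after Grimme, 1 M) above the reactant at its lowest located minimum at ωB97M-V/def2-TZVP//B3LYP-D3(BJ)/def2-SVP in the gas phase.

And where does the count start? The minimum at the reactant end of the path is a starting point of its own, and from it the calculation gives a barrier of 54.0 kcal/mol in electronic energy above the minimum at the reactant end of the path at ωB97M-V/def2-TZVP//B3LYP-D3(BJ)/def2-SVP in the gas phase.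

One question remains, the energy of the whole step. Between the two sides the calculation finds a reaction energy in electronic energy between the separate, relaxed molecules of the two sides at ωB97M-V/def2-TZVP//B3LYP-D3(BJ)/def2-SVP in the gas phase that comes to 14.7 kcal/mol. The blind forecast of 14.0 kcal/mol for the reaction energy in electronic energy between the separate, relaxed molecules of the two sides at ωB97M-V/def2-TZVP//B3LYP-D3(BJ)/def2-SVP in the gas phase was 0.7 kcal/mol too low, which counts as a hit.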